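`CO[C:10]1=[CH:6][C@@H:5]2[O:2][C:3](=O)[C@@:11]1(C(F)(F)F)[CH:1]=[CH:7]2`

The bonds that have to break are C11-C3 and C5-O2, in the reaction `CO[C:10]1=[CH:6][C@@H:5]2[O:2][C:3](=O)[C@@:11]1(C(F)(F)F)[CH:1]=[CH:7]2>>O=[C:3]=[O:2].CO[c:10]1[c:11](C(F)(F)F)[cH:1][cH:7][cH:5][cH:6]1`. The step drawn here, read from left to right, is a retro-Diels-Alder loss of carbon dioxide from the bicyclic adduct of a 2-pyrone and an alkyne. The reactant `CO[C:10]1=[CH:6][C@H:5]2[CH:7]=[CH:1][C@:11]1(C(F)(F)F)[C:3](=O)[O:2]2` is a bridged lactone with C5 and C11 as its bridgeheads. Three bridges of two atoms each join them: C6 and C10, linked by a double bond; C7 and C1, also linked by a double bond; and O2 and C3, the ring oxygen and the carbonyl carbon of the lactone. Any two of these bridges, with the bridgeheads, make up a six-membered ring. C11 carries the trifluoromethyl group and is bonded to C3, C10 and C1. C5 carries a hydrogen and is bonded to O2, C6 and C7. C10 carries the methoxy group, and C6, C7 and C1 carry one hydrogen each. Breaking C11-C3 and C5-O2 cuts out the O2-C3 bridge whole as `O=[C:3]=[O:2]`, where O2-C3 rises to a double bond and C3 bears two doubly bonded oxygens. The carbons C11, C1, C7, C5, C6 and C10 become the new benzene ring of `CO[c:10]1[cH:6][cH:5][cH:7][cH:1][c:11]1C(F)(F)F`: C11-C1, C11-C10, C7-C5 and C5-C6 gain double-bond character, and C1-C7 and C10-C6 turn into ring bonds of the same kind. C5 now bears its hydrogen and two ring carbons alone, and the trifluoromethyl group on C11 stands beside the methoxy group on C10. Gas phase, electronic energies, barriers from the reactant at its lowest located minimum; the geometries come from B3LYP-D3(BJ)/def2-SVP. At B3LYP-D3(BJ)/def2-SVP this step's barrier is 12.8 kcal/mol, at ωB97M-V/def2-TZVP 17.6 kcal/mol: a move by +4.8 kcal/mol. For that change the class's median is +4.8 kcal/mol over 357 steps computed alike; eight of ten lie between +4.3 kcal/mol and +5.3 kcal/mol; this step lies inside that span. Take the barrier at B3LYP-D3(BJ)/def2-SVP of a next step computed alike and add the median of its class; the barrier at ωB97M-V/def2-TZVP should lie within 0.5 kcal/mol of that: in the class itself that held for eight of ten or more of the steps. If nothing is added, this step's barrier at B3LYP-D3(BJ)/def2-SVP is 4.8 kcal/mol off the one at ωB97M-V/def2-TZVP; adding the median gives 17.6 kcal/mol and leaves 0.0 kcal/mol: within the allowance. The 357 steps counted include this step.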